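What has to be known first is what is drawn: `Clc1c(c(Cl)cc(c1)N/C=N/Oc1ccccc1)C[C:5]#[CH:7].c1(OC)ccc([N:4]=[N+:2]=[N-:1])cc1>>N(=C\Nc1cc(c(C[c:5]2[cH:7][n:4]([n:2][n:1]2)-c2ccc(OC)cc2)c(Cl)c1)Cl)/Oc1ccccc1`. The methylene group joins C5 to a benzene ring that carries two chlorine atoms, and that ring also bears a chain ending in a phenoxy group. C7 is the alkyne carbon that bears hydrogen. In the anisyl azide, N4 stands on the ring with the methoxy group, N2 is the central nitrogen and N1 is the terminal one. In the product, C7-N4 and C5-N1 are new bonds, a triazole ring has closed, and C7 keeps its hydrogen. The drawing shows a cycloaddition of an azide to a terminal alkyne that gives the 1,4-triazole.

How high should the barrier be, and how long should the two new bonds be at the saddle point? The forecaster saw the drawings, the bonds that change, the method and the questions, and no number. The forecaster reasoned that the methylene group would insulate the alkyne from the dichloroaryl ring. It judged that the alkyne would gain little from electronic activation. The para-methoxy group should hardly change the barrier, in the forecaster's view. The forecaster argued that the distortion of the azide and the alkyne would govern the height. The forecaster expected contacts between the two partners to be partly lost at the saddle point, and it reasoned that this loss would add to the barrier.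

On the lengths, the forecaster expected C5-N1 to be the shorter of the two bonds. The forecaster reasoned, mistakenly, that N1 would carry more of the reactive lone-pair density, which in an azide is greater on the substituted nitrogen, N4. By the same mistake, N4 was thought to be less nucleophilic, though it is the azide's nucleophilic end. The forecaster assumed that the substituent on C5 would lengthen C5-N1, and it thought that this would reduce the difference between the bonds without reversing it.

What can be set against this reasoning? Energies and coordinates were obtained with a neural network potential, OrbMol v2. The potential imitates ωB97M-V/def2-TZVPD. A small network trained on like steps at the potential's target DFT level corrected geometries and energies alike. The scale is gas-phase electronic energy, from the partners' complex.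

First, the height. The climb comes out as a barrier of 29.2 kcal/mol. The blind forecast of 24.0 kcal/mol for the barrier was 5.2 kcal/mol too low. The step as a whole has a reaction energy of -63.7 kcal/mol, between the minima at either end. Only one starting arrangement and conformer of the partners was followed.

How far have the bonds changed at the transition state? The charges and the Wiberg bond orders are from GFN2-xTB. The two new bonds show a bond order of 0.24 for C7-N4 in the transition structure and a bond order of 0.26 for C5-N1. Within the alkyne, the computation returns a bond order of 2.59 for C7-C5. The azide chain shows a bond order of 1.43 for N4-N2 and a bond order of 2.09 for N2-N1.

Which way has charge moved between the partners? The substrate has given up electron density at the saddle point, and the anisyl azide has taken up electron density at the saddle point.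

What remains to be checked is the geometry. For comparison, the calculation has the new bonds as C7-N4 measuring 1.35 Å at the end of the path and C5-N1 measuring 1.36 Å at the end of the path. Turning to the saddle point, the optimised structure shows a C7-N4 distance of 2.13 Å in the transition state. The guess of 2.20 Å for C7-N4 ended up 0.07 Å too long. The same structure shows a C5-N1 length of 2.16 Å in the transition structure. The guess of 2.10 Å for C5-N1 came out 0.06 Å too short.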